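How high is the barrier when a hydrogen on rhodium passes to an alkene held on the same metal? The drawing sets out the step: `[RhH:3]<-1(<-[C-:2]#[O+])(<-[CH2:4]=[CH:5]1CN([C@@H](CN1CC1)C(N)=O)CC=C)(<-[C-]#[O+])<-[P](C1CCCCC1)(C1CCCCC1)C1CCCCC1>>[Rh:3](<-[C-:2]#[O+])([C@@H:5](CN(CC=C)[C@@H](CN1CC1)C(N)=O)[CH3:4])(<-[C-]#[O+])<-[P](C1CCCCC1)(C1CCCCC1)C1CCCCC1`. OrbMol v2 (a neural network potential) provided both geometries and energies. At the start Rh3 holds tricyclohexylphosphine and two carbon monoxide ligands, together with H3 and an alkene held side-on through C4 and C5. That alkene is the end of an allyl arm on a tertiary amine nitrogen. The same nitrogen carries another allyl group, which stays off the metal, and a stereogenic carbon bearing a primary amide and an aziridinylmethyl group. In kind, the step is an insertion of an alkene into a rhodium-hydrogen bond that gives the branched alkyl. By the drawing, C4-H3 forms, and Rh3-H3 and Rh3-C4 break. In the end structure C5 stays on Rh3 as a secondary alkyl carbon, C4 is a methyl group, and the phosphine and carbonyl ligands remain on the metal. This is one step of the cycle, from a complex taken as already formed. One arrangement of the ligands was computed.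

How does the alkene lie against the bond from Rh3 to H3, and how far does H3 stand from C4 at the top? The alkene starts turned across the bond from Rh3 to H3 and must line up on the way. Rh3-H3 goes from 1.55 Å at the outset to 1.61 Å at the top, and C4-H3 runs from 1.59 Å at the top to 1.09 Å at the finish. Rh3-C4 reads 2.26 Å at the top, and Rh3-C5 is 2.15 Å at the top. What happens to the bond between the alkene carbons? C5-C4 goes from 1.39 Å at the outset to 1.42 Å at the top and to 1.53 Å at the finish. What angles frame H3 at the top? The angle C5-Rh3-H3 measures 77° at the top, and the angle Rh3-H3-C4 is 90° at the top. How does the carbonyl ligand at C2 respond across the step? At the outset Rh3-C2 is 1.92 Å, at the top 1.97 Å, at the finish 1.87 Å.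

OrbMol v2 imitates ωB97M-V/def2-TZVPD; a small network taught at this level on similar steps corrected the electronic energies. Electronic energies include no zero-point energy, while a hydrogen moves in this step. Gas-phase electronic energy is meant, counted from the starting minimum. This step has a barrier that comes to 13.8 kcal/mol. A single initial conformer underlies the barrier. The end lies 6.1 kcal/mol below the start, which leaves a return barrier of 19.9 kcal/mol.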